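What do the drawn structures alone tell us? The reactant `C[CH2:2][C@H:5](N)[C@@H:8](N)[CH:1]=O` is a chain. C1 is the carbon of the aldehyde group and is bonded to C8. C8 bears an amino group and is bonded to C5, which bears the second amino group. C5 is bonded to C2, the methylene carbon of the ethyl end. The products are `N/[CH:5]=[CH:8]/N` and `C[CH2:2][CH:1]=O`. In the products the aldehyde carbon is attached to the methylene carbon, and the two amino-bearing carbons are left as a fragment of their own.

Which bonds have to change for that? C8-C1 breaks and C5-C2 breaks. C2-C1 forms. C8-C5, drawn single in the reactant, rises to a double bond in the diamine product. At the saddle point the reacting atoms C1, C2, C5 and C8 form a ring of four atoms.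

Before any height is quoted, a sceptic asks what kind of number it is and from where it is counted. The convention is this: what follows is electronic energy at B3LYP-D3(BJ)/def2-SVP in the gas phase wherever nothing else is named, with each barrier counted from the minimum at the reactant end of the path. The saddle point and the minima on both sides were optimised there; every other level is a single point on those structures.

How high is the barrier at the geometry's own level? The computed answer is a 66.8 kcal/mol barrier in electronic energy above the minimum at the reactant end of the path at B3LYP-D3(BJ)/def2-SVP in the gas phase. What does the step cost between its two ends? The same calculation yields a reaction energy in electronic energy between the minima at the two ends of the path at B3LYP-D3(BJ)/def2-SVP in the gas phase that comes to 10.6 kcal/mol.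

What remains open is how the number depends on the level named beside it. Begin with the closest relative in name, where the single points give a 67.4 kcal/mol barrier in electronic energy above the minimum at the reactant end of the path at B3LYP/def2-SVP//B3LYP-D3(BJ)/def2-SVP in the gas phase. As for the shift, set against B3LYP-D3(BJ)/def2-SVP, B3LYP/def2-SVP//B3LYP-D3(BJ)/def2-SVP moves the barrier, counted from the minimum at the reactant end of the path, by 0.6 kcal/mol, which counts as about the same, both in electronic energy in the gas phase. For the two ends this level has a reaction energy in electronic energy between the minima at the two ends of the path at B3LYP/def2-SVP//B3LYP-D3(BJ)/def2-SVP in the gas phase that comes to 8.9 kcal/mol.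

What of a level with another name altogether? Here the single points produce a 72.1 kcal/mol barrier in electronic energy above the minimum at the reactant end of the path at M06-2X/def2-TZVP//B3LYP-D3(BJ)/def2-SVP in the gas phase. In comparison, set against B3LYP-D3(BJ)/def2-SVP, M06-2X/def2-TZVP//B3LYP-D3(BJ)/def2-SVP raises the barrier, counted from the minimum at the reactant end of the path, by 5.2 kcal/mol, both in electronic energy in the gas phase. The accompanying value for the step is a reaction energy in electronic energy between the minima at the two ends of the path at M06-2X/def2-TZVP//B3LYP-D3(BJ)/def2-SVP in the gas phase that comes to 13.6 kcal/mol.

One level is left to ask about, and it returns a 72.6 kcal/mol barrier in electronic energy above the minimum at the reactant end of the path at ωB97M-V/def2-TZVP//B3LYP-D3(BJ)/def2-SVP in the gas phase. Between the ends it has a reaction energy in electronic energy between the minima at the two ends of the path at ωB97M-V/def2-TZVP//B3LYP-D3(BJ)/def2-SVP in the gas phase that comes to 14.8 kcal/mol. And the shift of the barrier? Set against B3LYP-D3(BJ)/def2-SVP, ωB97M-V/def2-TZVP//B3LYP-D3(BJ)/def2-SVP raises the barrier, counted from the minimum at the reactant end of the path, by 5.8 kcal/mol, both in electronic energy in the gas phase.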